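Here is the reaction as drawn, and the groups on and next to its reacting carbons are the place to start: `C/[CH:4]=[CH:8]/[CH:9]=[CH2:2].N#C[C:6]#[C:1]C#N>>C[C@H:4]1[CH:8]=[CH:9][CH2:2][C:6](C#N)=[C:1]1C#N`. As drawn, from left to right, this step is a Diels-Alder reaction with an alkyne as the dienophile.

The diene `[CH2:2]=[CH:9]/[CH:8]=[CH:4]/C` is an open chain of five carbons, and four of them are labelled. C4 carries a methyl group and one hydrogen, and its double bond to C8 is drawn trans. C8 and C9 each carry one hydrogen and are joined by a single bond. C9 is double-bonded to C2, a methylene end with two hydrogens and no substituent. The two ends of the diene therefore differ: one bears a methyl group, the other bears none.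

The alkyne `N#C[C:6]#[C:1]C#N` is dicyanoacetylene. Its two carbons, C6 and C1, are joined by a triple bond, and each bears one cyano group. As drawn, these two carbons are alike, and only the labels tell them apart.

Two new carbon-carbon bonds form: C2-C6 joins the methylene end of the diene to one alkyne carbon, and C4-C1 joins the methyl-bearing end to the other. C9-C8 rises to a double bond. C2-C9 drops to a single bond, and so does C8-C4. C6-C1, triple on the left of the drawing, is a double bond on the right.

The product `C[C@H:4]1[CH:8]=[CH:9][CH2:2][C:6](C#N)=[C:1]1C#N` is a six-membered carbon ring. Its new double bond lies between C8 and C9, and C2 is now a ring methylene. C6 and C1 each keep their cyano group on the ring double bond. C4 now bears the methyl group, one hydrogen, C8 and C1, and is drawn as a stereocentre.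

The geometries come from B3LYP-D3(BJ)/def2-SVP; the barriers, electronic energies in the gas phase, count from the separated molecules. 8.7 kcal/mol at B3LYP-D3(BJ)/def2-SVP, 10.8 kcal/mol at B3LYP-D3(BJ)/def2-TZVP: this step's barrier moves by +2.1 kcal/mol between the two. The class's own record, 78 steps computed alike: a median move of +2.5 kcal/mol, eight of ten from +1.6 kcal/mol to +3.1 kcal/mol: this step lies inside that span. In eight of ten or more of these steps the class's median, added to the barrier at B3LYP-D3(BJ)/def2-SVP, gave the barrier at B3LYP-D3(BJ)/def2-TZVP to within 0.9 kcal/mol: on a next step of the class computed alike allow for that much. This step's own sum, 11.2 kcal/mol, misses its barrier at B3LYP-D3(BJ)/def2-TZVP by 0.4 kcal/mol: within the allowance; with nothing added the two barriers lie 2.1 kcal/mol apart; this step is itself among the 78 steps counted.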